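Which bonds have to be made and which broken in `CC[N+:1](=[CH2:9])[O-:3].C[CH:4]=[S:6]>>CC[N:1]1[CH2:9][S:6][C@H:4](C)[O:3]1`, and what stands on each side of the arrow?

As drawn, from left to right, this step is a 1,3-dipolar cycloaddition of a nitrone to a thiocarbonyl group.

Two bonds have to be made: C9-S6 and O3-C4. No atom leaves either partner, and nothing is cut apart outright. C9-N1 drops to a single bond, and S6-C4 drops to a single bond. On the left stand two molecules. The nitrone `[CH2:9]=[N+:1]([O-:3])CC` has its methylene end at C9 and an ethyl group on N1, with a formal positive charge on N1 and a formal negative charge on O3. The thiocarbonyl partner `C[CH:4]=[S:6]` carries a methyl group and a hydrogen on C4, and S6 is its sulfur. On the right stands one molecule, `CC[N:1]1[CH2:9][S:6][C@H:4](C)[O:3]1`, a neutral ring of five atoms that runs N1, C9, S6, C4, O3, with no formal charge left on N1 or O3. C4 is a stereocentre in that ring, drawn with one configuration.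

Both reaction energies are differences between the separate, relaxed molecules of the two sides, product side less reactant side; everything here is at B3LYP-D3(BJ)/def2-SVP in the gas phase, the geometries and harmonic frequencies too; in this class two molecules become one; each species counts as an ideal gas at 1 atm, 298.15 K. For this step the calculation gives a reaction energy of -30.9 kcal/mol in electronic energy and of -13.9 kcal/mol in free energy: its correction is +17.0 kcal/mol. The entropy term alone comes to +14.2 kcal/mol: the product is one molecule where two moved and turned freely, and that motion is now vibration; zero-point energy and thermal enthalpy make up the other +2.8 kcal/mol of the correction. Class aside, over 22,021 computed steps in which two molecules become one, none larger than 28 non-hydrogen atoms, the middle one of the corrections is +18.1 kcal/mol; four in five stay between +16.1 kcal/mol and +19.7 kcal/mol; a step of an unknown class can go by this: add 18.1 kcal/mol to its electronic reaction energy, give or take 2.0 kcal/mol. The margin is too narrow for some kinds of joining, though, whose correction is only about 15 kcal/mol. Within the class, over 40 counted steps, the correction has its median at +16.9 kcal/mol; +15.8 kcal/mol to +17.7 kcal/mol holds four of five; the step told here stands inside that range. With the class known, add 16.9 kcal/mol to a further step's electronic reaction energy to get the one in free energy, with a margin of 1.1 kcal/mol (how far that range reaches from its median); what the margin covers is the correction's spread, not the error of a reaction energy. On this step the coarser rule gives -12.8 kcal/mol against -13.9 kcal/mol computed: 1.1 kcal/mol apart, inside the coarser rule's margin of 2.0 kcal/mol. The class's rule yields -30.9 kcal/mol plus 16.9 kcal/mol, that is -14.0 kcal/mol, and leaves 0.1 kcal/mol to the computed -13.9 kcal/mol: inside the class's margin of 1.1 kcal/mol; on this step the class's rule is the closer of the two.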